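`CCOC(=O)C[CH2:8][C:7](=O)[N:6]=[N+:9]=[N-:3]>>CCOC(=O)C[CH2:8][N:6]=[C:7]=O.[N:9]#[N:3]`

`O=[C:7]([N:6]=[N+:9]=[N-:3])[CH2:8]COc1ccccc1>>[N:3]#[N:9].O=[C:7]=[N:6][CH2:8]COc1ccccc1`

The two reactions drawn here belong to one class: read from left to right, each is a Curtius rearrangement.

The reacting core is the same in both: an acyl azide, in which the carbonyl carbon C7 carries its oxygen, the methylene carbon C8 and the azide chain N6, N9, N3. C8-N6 forms, C8-C7 breaks and N6-N9 breaks. C7-N6 rises to a double bond, so C7 ends up doubly bonded to both N6 and its oxygen, as the carbon of an isocyanate. N9-N3 rises to a triple bond, and N9 and N3 leave as dinitrogen, the second product in both reactions.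

The one changed group hangs off the chain. C8 is bonded to one other methylene carbon, unlabelled, and that carbon carries the group. In the ethoxycarbonyl member it is an ethyl ester, attached through its carbonyl carbon. In the phenoxy member it is a benzene ring on an oxygen, attached through that oxygen. So the group sits on the atom next to C8, and C8 is an atom that gains one bond and loses another. The unlabelled carbon itself takes part in none of the bond changes. Each product isocyanate carries its group at the end of a two-carbon chain from N6.

A barrier means, for both members, the height above the reactant at its lowest located minimum; every barrier below is an electronic energy in the gas phase; which barrier is the lower is said only for gaps over 1.0 kcal/mol; one set of geometries, from B3LYP-D3(BJ)/def2-SVP, serves both levels.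

At B3LYP-D3(BJ)/def2-SVP one finds a barrier of 37.5 kcal/mol for the ethoxycarbonyl member and of 35.6 kcal/mol for the phenoxy member: the two lie 1.9 kcal/mol apart, and the phenoxy member has the lower barrier.

The barriers at ωB97M-V/def2-TZVP are 29.4 kcal/mol for the ethoxycarbonyl member and 27.1 kcal/mol for the phenoxy member: the two lie 2.3 kcal/mol apart, and the phenoxy member has the lower barrier.

Between B3LYP-D3(BJ)/def2-SVP and ωB97M-V/def2-TZVP the two barriers move by -8.1 kcal/mol (the ethoxycarbonyl member) and -8.5 kcal/mol (the phenoxy member); the phenoxy member's barrier less the ethoxycarbonyl member's makes a gap of -1.9 kcal/mol before the change and of -2.3 kcal/mol after, a move of 0.4 kcal/mol.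

For the 238 pairs counted in this class, which 183 reactions make up, barriers move by 8.3 kcal/mol in the median, gaps by 0.2 kcal/mol, each taken without its sign; in eight of ten pairs the gap moves by 0.9 kcal/mol at most; of the 100 pairs whose gap is called at B3LYP-D3(BJ)/def2-SVP, the order at ωB97M-V/def2-TZVP is the same in 73, the reverse in none and too close to call in 27; this pair is among those counted.

With a further pair of the class in view, the gap at ωB97M-V/def2-TZVP is estimated as the gap at B3LYP-D3(BJ)/def2-SVP, plus or minus 0.9 kcal/mol in eight cases of ten; a barrier by itself moves by 8.3 kcal/mol in the median, at least twice as far as a gap (0.2 kcal/mol); the 0.9 kcal/mol comes from the spread of the gaps' moves and says nothing of the error of either level.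

Worked on this pair: a move of 0.4 kcal/mol, within the allowance of 0.9 kcal/mol; the pair's order holds: the phenoxy member has the lower barrier at B3LYP-D3(BJ)/def2-SVP and at ωB97M-V/def2-TZVP.

How often such an estimate holds was counted on some computed cases of the class; for further cases it may hold less often.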